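Student: For `C[c:3]1[n:5][n:2][cH:11][n:1][n:7]1.CN(C)C(=O)[C:6](C)=[CH2:9]>>CN(C)C(=O)[C@@:6]1(C)[C@:3]2(C)[N:5]=[N:2][C@@H:11]([N:1]=[N:7]2)[CH2:9]1`, which bonds have to change, and where on its path does the saddle point lie?

Tutor: Two bonds have to be made: C3-C6 forms and C11-C9 forms. The step drawn here, read from left to right, is a Diels-Alder reaction of an azine with an alkene.

Let us read the step from its two structures. The azine `C[c:3]1[n:5][n:2][cH:11][n:1][n:7]1` is a six-membered ring of four nitrogens and two carbons. Those two carbons, C3 and C11, stand opposite each other in the ring. Going round it, C3 is bonded to N5 and N7, N5 to N2, N7 to N1, and both N2 and N1 to C11. The alkene `[CH2:9]=[C:6](C)C(=O)N(C)C` carries its double bond between C6 and C9.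

Now look at what sits on the reacting atoms. C3 bears a methyl group, while C11 bears a hydrogen. C6 bears a methyl group and a dimethylamide group, bonded through the carbonyl carbon. C9 is a methylene end with two hydrogens. The new bond C3-C6 therefore joins two carbons that each carry a methyl group, and the new bond C11-C9 joins the hydrogen-bearing ring carbon to the methylene end.

The remaining changes can be read off the product. C6-C9 drops to a single bond. In the former ring of the azine, C3-N7 drops to a single bond, C3-N5 drops to a single bond, N1-C11 drops to a single bond, and N2-C11 drops to a single bond. N7-N1 rises to a double bond, and N5-N2 rises to a double bond. All four ring nitrogens stay in the product, and no atom leaves in this step.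

The product is a bicycle with C3 and C11 as its bridgeheads. Three bridges of two atoms each link them: N5 and N2, N7 and N1, and C6 and C9. C3 and C6 are now both carbons with four bonds to atoms other than hydrogen, and C11 keeps its hydrogen.

One detail of shape belongs to the saddle point: the carbonyl group on C6 is s-trans there, with its oxygen on the side of its bond to C6 away from the double bond C6-C9.

Energies are electronic, at B3LYP-D3(BJ)/def2-SVP in the gas phase, counted from the complex of the two partners; how far a bond has come means the share made of its change in Wiberg bond order between the path's two ends. This step's barrier is 24.1 kcal/mol and its reaction energy -1.0 kcal/mol. The saddle point in numbers: C3-C6 2.38 Å (bond order 0.27) and C11-C9 1.95 Å (bond order 0.49). On the mean the two forming bonds have come 41% of their way at the saddle point; the 422 steps of its class computed alike show a median of 42%, eight of ten between 39% and 45%: this step lies inside that span. Up to a reaction energy of -5.7 kcal/mol, their median, these steps make up the more downhill half, with saddle points at a median of 41%; the other half at 44%: in this class the bonds have come less far at the saddle points of the more downhill steps; this step is of the less downhill half. Three classes computed alike, in the order of their median reaction energies, each with that median and with the median of how far the bonds have come at its saddle points: 171 steps of the kind a 1,3-dipolar cycloaddition of a nitrile ylide to an alkene: -61.9 kcal/mol, 23%; 227 steps of the kind a 1,3-dipolar cycloaddition of an azimine to an alkene: -29.2 kcal/mol, 38%; this step's own class, 422 steps: -5.7 kcal/mol, 42%. On a next step of this step's class allow for 3 points to either side of the class's median: eight of ten or more of its steps lie within that; less far the more downhill that next step is. For steps of this kind the more reliable ωB97M-V/def2-TZVP puts the reaction energy about 6 kcal/mol lower than B3LYP-D3(BJ)/def2-SVP does, which would make it about -7 kcal/mol for this step. At ωB97M-V/def2-TZVP the median reaction energy for this step's class would be about -12 kcal/mol in place of -5.7 kcal/mol. At ωB97M-V/def2-TZVP the median reaction energy for the 1,3-dipolar cycloaddition of a nitrile ylide to an alkene would be about -70 kcal/mol in place of -61.9 kcal/mol.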